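Start with the drawing and the groups on its reacting atoms: `FC(F)(F)/[C:6]([CH:9]=[CH2:3])=[CH:8]\COC/[CH:1]=[CH:7]/F>>FC(F)(F)[C:6]1=[CH:9][CH2:3][C@@H:7](F)[C@@H:1]2COC[C@@H:8]12`. A trifluoromethyl group sits on C6, a fluorine sits on C7, and a chain of methylene, ether oxygen and methylene links C8 to C1. What must happen? C3-C7 and C8-C1 form, C9-C6 rises to a double bond, and C3-C9, C6-C8 and C7-C1 drop to single bonds. The product has a six-membered carbon ring fused to a five-membered ring that holds the oxygen.

The step drawn here, read from left to right, is an intramolecular Diels-Alder reaction.

What height would you guess from these groups alone? Let us follow a blind forecast made from the structures. The forecaster reasoned that the trifluoromethyl group would make the diene a poorer electron donor. The forecaster judged the fluorine to be only a mild activator, so the electronic match was expected to be weak. The forecaster argued that the tether would bring the ends together, but it thought the approach would be twisted. The barrier should then sit above that of a diene paired with a strongly polarised alkene. For the reaction energy, the forecaster reasoned that trading two pi bonds for two sigma bonds would be strongly downhill. The forecaster thought the trans ring fusion and the lost conjugation would pay part of that back.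

How high is the climb in the calculation? Here the level is ωB97M-V/def2-TZVP//B3LYP-D3(BJ)/def2-SVP in the gas phase, energies are told in electronic energy and a barrier is measured from the reactant at its lowest located minimum, save where something else is named. The step has a barrier of 25.8 kcal/mol above the reactant at its lowest located minimum, in electronic energy at ωB97M-V/def2-TZVP//B3LYP-D3(BJ)/def2-SVP in the gas phase. The blind forecast of 29.0 kcal/mol for the barrier in electronic energy above the reactant at its lowest located minimum at ωB97M-V/def2-TZVP//B3LYP-D3(BJ)/def2-SVP in the gas phase turned out 3.2 kcal/mol too high.

Now go through the kinds of energy. With zero-point energy included, you have a barrier of 26.4 kcal/mol above the reactant at its lowest located minimum, in electronic energy with zero-point energy at ωB97M-V/def2-TZVP//B3LYP-D3(BJ)/def2-SVP in the gas phase. Enthalpy comes next, with a barrier of 25.2 kcal/mol above the reactant at its lowest located minimum, in enthalpy at ωB97M-V/def2-TZVP//B3LYP-D3(BJ)/def2-SVP in the gas phase. What about free energy? The harmonic treatment gives a barrier of 29.5 kcal/mol above the reactant at its lowest located minimum, in free energy (harmonic, 1 atm) at ωB97M-V/def2-TZVP//B3LYP-D3(BJ)/def2-SVP in the gas phase.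

The treatment of low modes after Grimme gives each vibration an entropy between that of a harmonic oscillator and that of a free rotor, the softer the vibration the closer to the rotor, while zero-point energy and enthalpy stay harmonic. This treatment gives a barrier of 28.4 kcal/mol above the reactant at its lowest located minimum, in free energy (low modes after Grimme, 1 atm) at ωB97M-V/def2-TZVP//B3LYP-D3(BJ)/def2-SVP in the gas phase.

And the standard state? The harmonic treatment at that standard state gives a barrier of 29.5 kcal/mol above the reactant at its lowest located minimum, in free energy (harmonic, 1 M) at ωB97M-V/def2-TZVP//B3LYP-D3(BJ)/def2-SVP in the gas phase. The low-mode treatment comes to a barrier of 28.4 kcal/mol above the reactant at its lowest located minimum, in free energy (low modes after Grimme, 1 M) at ωB97M-V/def2-TZVP//B3LYP-D3(BJ)/def2-SVP in the gas phase.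

Where does the step lead? The path has a reaction energy of -45.8 kcal/mol between the minima at the two ends of the path, in electronic energy at ωB97M-V/def2-TZVP//B3LYP-D3(BJ)/def2-SVP in the gas phase. The calculation also finds a reaction energy of -42.1 kcal/mol between the minima at the two ends of the path, in electronic energy at B3LYP-D3(BJ)/def2-SVP in the gas phase. The step shows a reaction energy of -44.2 kcal/mol between the reactant and the product, each at its lowest located minimum, in electronic energy at ωB97M-V/def2-TZVP//B3LYP-D3(BJ)/def2-SVP in the gas phase. The blind forecast of -36.0 kcal/mol for the reaction energy in electronic energy between the reactant and the product, each at its lowest located minimum at ωB97M-V/def2-TZVP//B3LYP-D3(BJ)/def2-SVP in the gas phase turned out 8.2 kcal/mol too high.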